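The drawing `C[C:9]1=[C:8](c2ccco2)[O:3][C:6](=[O:1])[C:7]1=[O:4]>>C[C:9]([C:8](c1ccco1)=[O:3])=[C:7]=[O:4].[C-:6]#[O+:1]` places a methyl group on C9 and a furan ring, joined through the carbon next to its oxygen, on C8; C9 is bonded to the carbonyl carbon C7, and C8 to the ring oxygen O3. As drawn, from left to right, this step is a loss of carbon monoxide from a furan-2,3-dione to an alpha-oxoketene. The reactant is a five-membered ring of C9, C8, O3, C6 and C7, with a carbon-carbon double bond between C9 and C8. C6 and C7 are neighbouring carbonyl carbons: C6 carries O1 and is bonded to O3, and C7 carries O4. Two ring bonds break, O3-C6 and C6-C7. C6 departs with O1 as carbon monoxide, in which C6-O1 is drawn as a triple bond, with a formal negative charge on C6 and a formal positive charge on O1. In the other product, O3-C8 rises to a double bond, which makes C8 a ketone carbon. C9-C8 drops to a single bond, and C7-C9 rises to a double bond. C9, C7 and O4 make up the ketene unit, attached through C9 to C8. A solvent model enters by single points alone, on the geometries optimised in the gas phase; a barrier is counted from the reactant at its lowest located minimum; all barriers rest on electronic energies from B3LYP-D3(BJ)/def2-SVP. This step's barrier is 34.7 kcal/mol in the gas phase and 38.4 kcal/mol in a conductor-like polarizable continuum model of acetonitrile; the shift with the change of medium is +3.7 kcal/mol. In the class as counted, 368 steps, a median shift of +3.1 kcal/mol is found, and a span of +1.8 kcal/mol to +3.7 kcal/mol for eight of ten; this step, itself counted, lies at the upper edge of that span. When a further step of the class is taken up, the estimate of the barrier in the conductor-like model of acetonitrile is the value in the gas phase plus 3.1 kcal/mol, the margin being 1.3 kcal/mol, the span's greatest distance from the median; the margin is on the shift alone, not on how true the continuum model is. Taking this step as the case, 34.7 kcal/mol plus 3.1 kcal/mol is 37.8 kcal/mol, beside 38.4 kcal/mol computed in the conductor-like model of acetonitrile, and that leaves 0.6 kcal/mol, inside the margin; had nothing been added, 3.7 kcal/mol would lie between the two.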